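Student: My notes quote several numbers for one barrier, so which of them is the barrier of this reaction?

Tutor: Begin with the drawing, `O=C1CC[N+:2](=[CH2:8])[N-:7]1.Fc1cccc(C[C:5]#[CH:9])c1>>O=C1CC[N:2]2[CH2:8][C:5](Cc3cccc(F)c3)=[CH:9][N:7]12`. On the left, the five-membered ring holds a carbonyl group, two methylene groups and two nitrogens. N7 carries the negative formal charge and sits next to the carbonyl carbon. N2 carries the positive formal charge and a double bond to the methylene carbon C8. In the alkyne, C9 is the terminal carbon with its hydrogen, and C5 bears the methylene link to the fluorinated benzene ring. As drawn, from left to right, this step is a 1,3-dipolar cycloaddition of an azomethine imine to an alkyne. Two bonds form, C8-C5 and N7-C9. C8-N2 drops to a single bond. C5-C9 is a triple bond on the left and a double bond on the right.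

Every number in your notes can describe one and the same saddle point; what differs is what gets counted. So let us ask in turn. How high is that saddle point? How far does the figure move with the kind of energy, with the method on fixed structures, and with a solvent?

We need a convention to start from: unless the sentence names something else, read every energy as electronic energy at ωB97M-V/def2-TZVP on geometries from B3LYP-D3(BJ)/def2-SVP in the gas phase and every barrier as measured from the complex of the two partners. On that footing, the calculation places the saddle point at a barrier of 18.6 kcal/mol in electronic energy above the complex of the two partners at ωB97M-V/def2-TZVP//B3LYP-D3(BJ)/def2-SVP in the gas phase.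

Now go from one kind of energy to the next. Zero-point energy is the vibrational energy that a molecule keeps even at absolute zero. With that term included, the step has a barrier of 18.8 kcal/mol in electronic energy with zero-point energy above the complex of the two partners at ωB97M-V/def2-TZVP//B3LYP-D3(BJ)/def2-SVP in the gas phase. Expressed as a shift, at B3LYP-D3(BJ)/def2-SVP in the gas phase, electronic energy with zero-point energy in place of electronic energy moves the barrier, counted from the complex of the two partners, by 0.2 kcal/mol: the two values count as about the same.

Enthalpy comes next, with a barrier of 17.9 kcal/mol in enthalpy above the complex of the two partners at ωB97M-V/def2-TZVP//B3LYP-D3(BJ)/def2-SVP in the gas phase. Seen as a shift, at B3LYP-D3(BJ)/def2-SVP in the gas phase, enthalpy in place of electronic energy moves the barrier, counted from the complex of the two partners, by 0.7 kcal/mol: the two values count as about the same.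

Then comes free energy, where the step has a barrier of 20.4 kcal/mol in free energy (harmonic, 1 atm) above the complex of the two partners at ωB97M-V/def2-TZVP//B3LYP-D3(BJ)/def2-SVP in the gas phase. As a shift, at B3LYP-D3(BJ)/def2-SVP in the gas phase, free energy (harmonic, 1 atm) in place of electronic energy raises the barrier, counted from the complex of the two partners, by 1.8 kcal/mol.

Treating the low modes differently gives a barrier of 19.8 kcal/mol in free energy (low modes after Grimme, 1 atm) above the complex of the two partners at ωB97M-V/def2-TZVP//B3LYP-D3(BJ)/def2-SVP in the gas phase. The matching shift is also worth noting: at B3LYP-D3(BJ)/def2-SVP in the gas phase, free energy (low modes after Grimme, 1 atm) in place of electronic energy raises the barrier, counted from the complex of the two partners, by 1.2 kcal/mol.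

The standard state is the last choice of this sort. The harmonic treatment then gives a barrier of 20.4 kcal/mol in free energy (harmonic, 1 M) above the complex of the two partners at ωB97M-V/def2-TZVP//B3LYP-D3(BJ)/def2-SVP in the gas phase. The low-mode treatment gives a barrier of 19.8 kcal/mol in free energy (low modes after Grimme, 1 M) above the complex of the two partners at ωB97M-V/def2-TZVP//B3LYP-D3(BJ)/def2-SVP in the gas phase.

Now keep the structures fixed and change the method. Level after level on the same structures (the saddle point and the minima on both sides, from B3LYP-D3(BJ)/def2-SVP), the barrier in electronic energy above the complex of the two partners in the gas phase reads 16.3 kcal/mol at B3LYP-D3(BJ)/def2-SVP, 18.2 kcal/mol at B3LYP-D3(BJ)/def2-TZVP, 14.0 kcal/mol at PBE0-D3(BJ)/def2-SVP and 18.6 kcal/mol at ωB97M-V/def2-TZVP. Taking one change at a time, in electronic energy in the gas phase, the change from B3LYP-D3(BJ)/def2-SVP to B3LYP-D3(BJ)/def2-TZVP//B3LYP-D3(BJ)/def2-SVP raises the barrier, counted from the complex of the two partners, by 1.9 kcal/mol. For the other functional, in electronic energy in the gas phase, the change from B3LYP-D3(BJ)/def2-SVP to PBE0-D3(BJ)/def2-SVP//B3LYP-D3(BJ)/def2-SVP lowers the barrier, counted from the complex of the two partners, by 2.3 kcal/mol.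

Two solvents enter last, each with two continuum models. For the opening case, at B3LYP-D3(BJ)/def2-SVP, in electronic energy, a conductor-like polarizable continuum model of acetonitrile in place of the gas phase raises the barrier, counted from the complex of the two partners, by 2.8 kcal/mol. With the second model of that solvent, at B3LYP-D3(BJ)/def2-SVP, in electronic energy, the SMD (solvation model based on density) continuum model of acetonitrile in place of the gas phase raises the barrier, counted from the complex of the two partners, by 2.4 kcal/mol. Turning to the other solvent, at B3LYP-D3(BJ)/def2-SVP, in electronic energy, a conductor-like polarizable continuum model of toluene in place of the gas phase raises the barrier, counted from the complex of the two partners, by 1.4 kcal/mol. With its second model, at B3LYP-D3(BJ)/def2-SVP, in electronic energy, the SMD (solvation model based on density) continuum model of toluene in place of the gas phase moves the barrier, counted from the complex of the two partners, by 0.6 kcal/mol: the two values count as about the same.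

Where does the step lead?

The step has a reaction energy of -50.3 kcal/mol in electronic energy between the minima at the two ends of the path at ωB97M-V/def2-TZVP//B3LYP-D3(BJ)/def2-SVP in the gas phase.

It also has a reaction energy of -50.5 kcal/mol in electronic energy between the minima at the two ends of the path at B3LYP-D3(BJ)/def2-SVP in the gas phase.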